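`C[C:7]#[N+:9][S-:2].COC(=O)[C:6]#[N:3]`

The bonds to be made are C7-N3 and S2-C6, in the step `C[C:7]#[N+:9][S-:2].COC(=O)[C:6]#[N:3]>>COC(=O)[c:6]1[s:2][n:9][c:7](C)[n:3]1`. The step drawn here, read from left to right, is a 1,3-dipolar cycloaddition of a nitrile sulfide to a nitrile. The nitrile sulfide `C[C:7]#[N+:9][S-:2]` is an open chain of three heavy atoms, C7, N9 and S2, with a methyl group on C7. C7 is joined to N9 by a triple bond, N9 carries a formal positive charge, and the terminal atom S2 carries a formal negative charge. The nitrile `COC(=O)[C:6]#[N:3]` is a methyl ester whose carbonyl carbon bears the cyano group. C6 is the cyano carbon, and N3, joined to it by a triple bond, is a terminal nitrogen with no substituent. The product `COC(=O)[c:6]1[n:3][c:7](C)[n:9][s:2]1` is a five-membered ring with one sulfur, two nitrogens and two carbons. Its ring runs S2, N9, C7, N3, C6 and back to S2. The new bond C7-N3 joins the methyl-bearing carbon of the nitrile sulfide to the cyano nitrogen, and the new bond S2-C6 joins the terminal sulfur to the cyano carbon that bears the ester group. C7-N9 and N3-C6 are triple bonds in the reactants and ring bonds in the product, so both atom pairs remain joined and the drawing shows no bond broken outright. No formal charge is left on N9 or S2. Reaction energies are differences between the separate, relaxed molecules of the two sides; the comparison is of electronic energies in the gas phase; one set of geometries, optimised at B3LYP-D3(BJ)/def2-SVP, serves both levels. This step's reaction energy reads -57.5 kcal/mol at B3LYP-D3(BJ)/def2-SVP and -55.2 kcal/mol at B3LYP-D3(BJ)/def2-TZVP, a shift of +2.3 kcal/mol. For this class (61 counted steps), the same change of level shifts the reaction energy by +3.3 kcal/mol in the median, by +2.6 kcal/mol to +4.0 kcal/mol in eight of ten; this step, one of those counted, lies under that span. For a further step of this class, the estimate of the reaction energy at B3LYP-D3(BJ)/def2-TZVP is the value at B3LYP-D3(BJ)/def2-SVP plus 3.3 kcal/mol, with a margin of 0.7 kcal/mol (how far that span reaches from its median); the margin tells how well the one level can stand in for the other in this class, not how accurate either is. Applied to this step, the rule turns -57.5 kcal/mol into -54.2 kcal/mol (plus 3.3 kcal/mol); at B3LYP-D3(BJ)/def2-TZVP the calculation gives -55.2 kcal/mol; the two values lie 1.0 kcal/mol apart, outside the margin.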